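Question: in the step `C[N:3](C)[C:8](=[O:1])/[C:7](N)=[N:4]\O>>C[N:3](C)[N:4](O)[C:7](N)=[C:8]=[O:1]`, which bonds change between the labelled atoms, and how high is the barrier?

C8 carries the carbonyl oxygen O1 and the dimethylamino nitrogen N3, and N3 bears two methyl groups. Its neighbour C7 carries an amino group and a double bond to the oxime nitrogen N4, and N4 bears a hydroxyl group. A nitrogen-nitrogen bond forms, a carbon-nitrogen bond breaks, a carbon-carbon single bond becomes a double bond and a carbon-nitrogen double bond becomes a single bond: this pattern the step shares with the other members of its class, steps that start from one molecule, all from a public data set, all recomputed at one level. Membership goes by the changing bonds and by which of them share an atom, not by what else the molecule bears; the largest member has 9 non-hydrogen atoms.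

The reactant is a dimethylamide whose carbonyl carbon C8 is bonded to C7, the carbon of an oxime with an amino substituent. Between the dimethylamino nitrogen and the oxime nitrogen, N3-N4 forms, and N3-C8 breaks. C8-C7 rises to a double bond, and C7-N4 drops to a single bond. At the saddle point N3, C8, C7 and N4 make a ring of four atoms, with O1 outside it. The product is a ketene: C8 now bears double bonds to C7 and O1 and no nitrogen, and N4 now bears N3, C7 and its hydroxyl group by single bonds.

The two barriers told here count from the minimum at the reactant end of the path; in this class one molecule passes through the saddle point; all at B3LYP-D3(BJ)/def2-SVP in the gas phase, the geometries and harmonic frequencies too. The zero-point energy is the vibrational energy left at absolute zero; the saddle point's share less the starting point's is added to the electronic barrier. This step's barrier: 81.1 kcal/mol in electronic energy, 79.0 kcal/mol with zero-point energy; the correction is -2.1 kcal/mol. 56 of this class's steps give a median correction of -2.1 kcal/mol; their middle four fifths span -2.8 kcal/mol to -1.5 kcal/mol; the step told here lies inside that range. With 2.1 kcal/mol taken off, the electronic barrier met the barrier with zero-point energy within 0.7 kcal/mol in at least four of five counted steps; the same serves for a further step of the class. Here: 79.0 kcal/mol with the median correction, 79.0 kcal/mol by the calculation: 0.0 kcal/mol apart, inside the margin.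

How often such an estimate holds was counted on some computed cases of the class; for further cases it may hold less often.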